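Start with what sits on the reacting atoms of `CN1C[CH:4]=[C:2](N)[N:7]=[C:6]1C`. It is a six-membered ring. C6 carries a methyl group and is bonded to the ring nitrogen that bears the other methyl group. C2 carries the amino group. C4 has one hydrogen and is joined to the methylene group that leads back to the methylated nitrogen. N7 lies between C2 and C6. In the product `CN1C[CH:4]2[C:6]1(C)[N:7]=[C:2]2N` a new bond C6-C4 forms across the ring. As drawn, C2-C4 drops to a single bond, C2-N7 rises to a double bond, and C6-N7 drops to a single bond. The four reacting atoms C4, C2, N7 and C6 make up a ring of four atoms, and the product consists of two four-membered rings that share the C6-C4 edge.

From the structures the forecaster reasoned that this would be a four-electron ring closure of the chain running from C4 to C6. It reasoned that the six-membered ring ties the two ends, so that they could turn only in the sense that the orbital phases disfavour. It expected this, and the cost of building two fused four-membered rings, to make the climb very costly. The forecaster thought that the amino group, the methyl group and the ring nitrogen would change this only mildly. It expected a transition state close to the product in character, since the carbon-carbon bond should be largely made there. It expected a single pass over one transition state.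

Now the path, from the reactant end. On the conventions, what follows is electronic energy at B3LYP-D3(BJ)/def2-SVP in the gas phase wherever nothing else is named, with each barrier counted from the minimum at the reactant end of the path, and the bond orders are of Wiberg's kind, in the IAO basis. The thing to watch is the distance across the ring between the two carbon ends. Near the start of the bond changes the calculation gives this: at 2% of the stretch of the path in which the bonds change the electronic energy at B3LYP-D3(BJ)/def2-SVP in the gas phase is 53.5 kcal/mol above the minimum at the reactant end of the path, with C6-C4 at 2.29 Å (bond order 0.12).

How high is the top? The calculation gives a barrier of 58.9 kcal/mol in electronic energy above the minimum at the reactant end of the path at B3LYP-D3(BJ)/def2-SVP in the gas phase. Beside it stands a barrier of 55.6 kcal/mol in electronic energy above the minimum at the reactant end of the path at ωB97M-V/def2-TZVP//B3LYP-D3(BJ)/def2-SVP in the gas phase. On the height: the blind forecast of 68.0 kcal/mol for the barrier in electronic energy above the minimum at the reactant end of the path at B3LYP-D3(BJ)/def2-SVP in the gas phase came out 9.1 kcal/mol too high.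

Where on the path is that top? By the calculation, the transition state comes at 39% of the stretch of the path in which the bonds change. On the position: the blind forecast that the transition state would be late does not hold: judged by how far the bond changes have come, the transition state is central.

Next look at the same carbon-carbon contact close to the product end. There the calculation finds that at 95% of the stretch of the path in which the bonds change the electronic energy at B3LYP-D3(BJ)/def2-SVP in the gas phase is 47.7 kcal/mol above the minimum at the reactant end of the path, with C6-C4 at 1.69 Å (bond order 0.88).

What remains is the shape of the path between the two ends. On that: the blind forecast that the path would run in one stage holds: the path runs in one stage.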